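Take the step as drawn, `C/[N+:1]([CH2-:2])=[CH:6]/C.Br[C:8]#[CH:9]>>C[N:1]1[CH2:2][C:8](Br)=[CH:9][C@H:6]1C`, and look at what sits on the reacting atoms. What do you find on the ylide? C2 is a bare methylene end with a formal minus charge, C6 carries one hydrogen and a methyl group, and N1 between them, with a formal plus charge, bears a methyl group of its own. And on the alkyne? C8 carries bromine and C9 carries hydrogen. The step drawn here, read from left to right, is a 1,3-dipolar cycloaddition of an azomethine ylide to an alkyne. What is new on the product side? You find two new bonds: C6-C9 forms and C2-C8 forms. No drawn bond is gone, but C6-N1 drops to a single bond, and the triple bond C8-C9 is now a double bond. The product is a five-membered ring of N1, C2, C8, C9 and C6, and it has no formal charges. C6 is a stereocentre there, drawn as one configuration. Electronic energies in the gas phase are used throughout; by reaction energy is meant the difference between the separate, relaxed molecules of the two sides; only the level of the energy changes: the geometries are those of B3LYP-D3(BJ)/def2-SVP. From B3LYP-D3(BJ)/def2-SVP to B3LYP-D3(BJ)/def2-TZVP this step's reaction energy goes from -91.0 kcal/mol to -84.3 kcal/mol; the shift is +6.7 kcal/mol. Among the 482 steps counted for this class, shifts run from +5.8 kcal/mol to +8.2 kcal/mol in eight cases of ten, with a median of +7.2 kcal/mol; among those counted, this step lies inside that span. With a further step of this class in hand, its reaction energy at B3LYP-D3(BJ)/def2-SVP plus 7.2 kcal/mol stands for the one at B3LYP-D3(BJ)/def2-TZVP; the margin is 1.4 kcal/mol (how far the span above reaches from its median); such a margin covers the move from one level to the other and says nothing of the error left at the second. This step by the rule: -91.0 kcal/mol plus 7.2 kcal/mol comes to -83.8 kcal/mol; the calculation at B3LYP-D3(BJ)/def2-TZVP has -84.3 kcal/mol; the difference, 0.5 kcal/mol, is inside the margin.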